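Bonds form and break at one rhodium centre in this step, `[Rh+2:1]<-1<-2<-3<-4([O:2]C(=[O:4])C(C)(C)C)(<-[n:5]5c(-c6ccnc[cH:6]6)cc(-c6cc(ccc6)O)cc5-c5ccccc5)<-[cH]5[cH-]1[cH]2[cH]4[cH]53>>[Rh+2:1]<-1<-2<-3<-4<-5(<-[O:2]=C([OH:4])C(C)(C)C)(<-[cH]6[cH-]5[cH]2[cH]3[cH]64)[c:6]2c(ccnc2)-c2[n:5]1c(-c1ccccc1)cc(c2)-c1cccc(c1)O`. As drawn, Rh1-C6 and H6-O4 form, and C6-H6 breaks. What happens here is a carbon-hydrogen cleavage at rhodium in which a bound carboxylate takes the hydrogen. At the start Rh1 holds cyclopentadienyl and pivalate. N5 of a pyridine also sits on Rh1, and that ring carries a phenyl on one side of N5, a hydroxyphenyl across from it, and on the other side of N5 the second pyridine ring, which holds C6. At the start C6 is within reach of Rh1, a contact that is not drawn. Both energies and geometries were obtained with the neural network potential OrbMol v2. The complex is a singly charged cation, treated without a counterion. This is one step of the cycle, from a complex treated as formed. Opening the carboxylate chelate comes before this step and is not in the barrier.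

The forecaster had the drawing, the type of step and a note on the start, and no number. It took the metal for a cationic rhodium centre with a compact, unsubstituted ring, saw the free carbonyl oxygen O4 as the internal base, and judged that C6, already touching the metal, needed little reorganisation to reach the saddle point. The electron-poor ring holding C6 made H6 fairly acidic and promised a strong aryl-metal bond, both of which pulled the barrier down, while the pivalate made O4 a good base and the compact ring left room for the transfer. Against this, the phenyl beside N5 crowded the metal and resisted the flattening that the new chelate required, and the forecaster settled on a modest barrier. For the product, it weighed the new aryl bond and chelate against the change from a strong anionic oxygen donor to a weak neutral acid carbonyl donor; these nearly balanced for a cation in the gas phase, and the strong aryl bond tipped the step slightly downhill. At the saddle point it pictured a roughly central transfer, slightly early to mid, with the bond from Rh1 to C6 nearly formed and H6 shared between C6 and O4.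

OrbMol v2 imitates ωB97M-V/def2-TZVPD, and a small network trained at this level on like steps corrected its electronic energies. The electronic energies include no zero-point energy, and a hydrogen moves in this step. Counting starts at the first minimum, with gas-phase electronic energy. The path crosses an 8.9 kcal/mol barrier. The path started from a single initial conformer. The guess of 11.0 kcal/mol for the barrier came out 2.1 kcal/mol too high. The step ends 11.6 kcal/mol below its start, and the profile gives 20.5 kcal/mol for the reverse step. For the end minus the start the guess came to -3.0 kcal/mol, 8.6 kcal/mol too high.

The geometry follows the bonds that change. Before the step Rh1-C6 is 2.49 Å, at the saddle point 2.20 Å, after the step 2.01 Å. The forecast of 2.20 Å for Rh1-C6 in the transition structure met the computed value. C6-H6 goes from 1.08 Å before the step to 1.26 Å at the transition state. The guess for C6-H6 in the transition state, 1.36 Å, was 0.10 Å too long. H6-O4 is 1.41 Å at the saddle and 0.98 Å after the step, and at the saddle point the angle C6-H6-O4 comes to 165°. Among the bonds that stay, Rh1-N5 moves from 2.12 Å before the step to 2.11 Å in the transition structure and to 2.12 Å after the step, and Rh1-O2 comes to 2.08 Å in the transition state, against 2.04 Å before the step and 2.15 Å after the step. Around the metal, the angle N5-Rh1-C6 is 79° in the transition state and 79° after the step, and the angle O2-Rh1-C6 is 100° in the transition structure.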